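In `CC(C)=[C:7]=[O:2]` two methyl groups sit on the carbon next to C7, and C7 is doubly bonded to O2. In `C[C:4](F)=[C:6]=O` C4 itself carries a methyl group and a fluorine, and C6 stands next to it.

Which bonds must change? C4-C7 and C6-O2 form. C4-C6 and C7-O2 each drop to a single bond. The product `CC(C)=[C:7]1[O:2][C:6](=O)[C@@:4]1(C)F` holds a four-membered ring. C4 keeps its methyl group and its fluorine, and the carbon with two methyl groups stays doubly bonded to C7 outside the ring. The step drawn here, read from left to right, is a [2+2] cycloaddition of two ketenes to a 4-alkylidene beta-lactone (the diketene type).

How high should the climb be? The forecaster reasoned that C7 was a poor electrophile in an electron-rich ketene. It reasoned that methyl and fluorine made C4 a poor nucleophile. A weak nucleophile meeting a weak electrophile should be a mismatch in polarity, and the methyl groups beside C7 should also impede C4 on its approach. The forecaster concluded that the barrier should exceed those of well-matched ketene pairs.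

What should the product be worth? The forecaster reasoned that trading two pi bonds for two sigma bonds would release energy. It thought the four-membered ring and the quaternary C4 would take some of that back. Fluorine on a saturated C4 should help a little.

Now the calculation. What follows is electronic energy at ωB97M-V/def2-TZVP on geometries from B3LYP-D3(BJ)/def2-SVP in the gas phase wherever nothing else is named, with each barrier counted from the separated molecules. For this saddle point the calculation finds a barrier in electronic energy above the separated molecules at ωB97M-V/def2-TZVP//B3LYP-D3(BJ)/def2-SVP in the gas phase that comes to 16.3 kcal/mol. Concerning the climb, the blind forecast of 30.0 kcal/mol for the barrier in electronic energy above the separated molecules at ωB97M-V/def2-TZVP//B3LYP-D3(BJ)/def2-SVP in the gas phase was 13.7 kcal/mol too high.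

The two sides of the reaction come next. Their balance is a -46.2 kcal/mol reaction energy in electronic energy between the separate, relaxed molecules of the two sides at ωB97M-V/def2-TZVP//B3LYP-D3(BJ)/def2-SVP in the gas phase. The blind forecast of -18.0 kcal/mol for the reaction energy in electronic energy between the separate, relaxed molecules of the two sides at ωB97M-V/def2-TZVP//B3LYP-D3(BJ)/def2-SVP in the gas phase was 28.2 kcal/mol too high.

How does that barrier respond to the method? Keeping the structures of the saddle point and of the minima on both sides as B3LYP-D3(BJ)/def2-SVP gave them, the barrier in electronic energy above the separated molecules in the gas phase is 13.5 kcal/mol at B3LYP-D3(BJ)/def2-SVP, 17.7 kcal/mol at B3LYP/6-31G(d), 11.6 kcal/mol at B3LYP-D3(BJ)/6-31G(d), 18.5 kcal/mol at ωB97X-D/6-311+G(d,p) and 16.3 kcal/mol at ωB97M-V/def2-TZVP.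

Each of the other levels can then be set against the one that supplied the geometries. With the first of them, in electronic energy in the gas phase, the change from B3LYP-D3(BJ)/def2-SVP to B3LYP/6-31G(d)//B3LYP-D3(BJ)/def2-SVP raises the barrier, counted from the separated molecules, by 4.1 kcal/mol. Next, in electronic energy in the gas phase, the change from B3LYP-D3(BJ)/def2-SVP to B3LYP-D3(BJ)/6-31G(d)//B3LYP-D3(BJ)/def2-SVP lowers the barrier, counted from the separated molecules, by 2.0 kcal/mol. Finally, in electronic energy in the gas phase, the change from B3LYP-D3(BJ)/def2-SVP to ωB97X-D/6-311+G(d,p)//B3LYP-D3(BJ)/def2-SVP raises the barrier, counted from the separated molecules, by 5.0 kcal/mol.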